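Start with the groups on the reacting atoms in `O=[C:9]([CH:1]=[N+:4]=[N-:6])[CH2:7]c1ccncc1>>[N:6]#[N:4].O=[C:9]=[CH:1][CH2:7]c1ccncc1`. What sits on C1? One hydrogen, the carbonyl carbon C9 and the diazo group, in which N4 carries the formal plus charge and the terminal N6 the formal minus charge. And on C9? The carbonyl oxygen, C1 and the methylene carbon C7. The ring has six atoms, one of them nitrogen. C7 bears two hydrogens and this pyridine ring, attached at the ring carbon opposite the ring nitrogen. The step drawn here, read from left to right, is a Wolff rearrangement.

You have one molecule on the left, a diazo ketone, and two on the right. Which two? One is molecular nitrogen, with N4 and N6 joined by a triple bond. The other is a ketene, its carbon C9 bonded to the oxygen and to C1 and to nothing else. Which bonds change at the carbon skeleton? C7 passes from C9 to C1: C7-C9 breaks and C7-C1 forms. C9-C1 rises to a double bond. And what happens to the diazo group? C1-N4 breaks.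

By reaction energy is meant the difference between the separate, relaxed molecules of the two sides; the energies are electronic, in the gas phase; the two levels differ in how the energy is computed, not in the structures: the geometries are those of B3LYP-D3(BJ)/def2-SVP. The reaction energy of this step is -21.4 kcal/mol at B3LYP-D3(BJ)/def2-SVP, -27.1 kcal/mol at B3LYP-D3(BJ)/def2-TZVP, a shift of -5.7 kcal/mol. For this class (110 counted steps), the median shift is -5.9 kcal/mol and eight of ten fall between -6.4 kcal/mol and -5.3 kcal/mol; among those counted, this step lies inside that span. Given a further step of the class, its reaction energy at B3LYP-D3(BJ)/def2-SVP less 5.9 kcal/mol stands for the one at B3LYP-D3(BJ)/def2-TZVP, with a margin of 0.6 kcal/mol, that span's farthest reach from its median; it is the shift's spread that the margin measures: how near either level comes to the true value is another matter. Applied to this step, the rule turns -21.4 kcal/mol into -27.3 kcal/mol (less 5.9 kcal/mol); the calculation at B3LYP-D3(BJ)/def2-TZVP has -27.1 kcal/mol, 0.2 kcal/mol away, inside the margin.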